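`N#Cc1cccc([C@:8]23O[C@H:9]([CH:4]=[CH:6]2)[C:2](C(F)(F)F)=[C:7]3C(F)(F)F)c1`

The bonds to watch are C8-C7 and C9-C2, the two that break in this reaction: `N#Cc1cccc([C@:8]23O[C@H:9]([CH:4]=[CH:6]2)[C:2](C(F)(F)F)=[C:7]3C(F)(F)F)c1>>N#Cc1cccc(-[c:8]2o[cH:9][cH:4][cH:6]2)c1.FC(F)(F)[C:2]#[C:7]C(F)(F)F`. As drawn, from left to right, this step is a retro-Diels-Alder loss of an alkyne from a 7-oxanorbornadiene to a furan.

Here is how I read the drawing. The oxygen bridges C8 and C9. C8 carries the benzene ring with the cyano group, and C9 carries a hydrogen. On one side of the bicycle, C4 and C6 are joined by a double bond. On the other side, C2 and C7 are joined by a double bond, and each of these two carbons bears a trifluoromethyl group. Once C8-C7 and C9-C2 are gone, the electrons have to be rearranged in what remains. C8-C6 rises to a double bond, C4-C9 rises to a double bond, and C6-C4 drops to a single bond. That remaining ring has five members with the oxygen in it, and it is the furan `N#Cc1cccc(-c2ccco2)c1`. The other fragment is the alkyne `FC(F)(F)[C:2]#[C:7]C(F)(F)F`, with a triple bond between C2 and C7.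

A synthetic chemist wants one number from all this, but what is that number? How high is the climb, where does the count start, and does the answer move with the method?

For everything that comes next, the level is ωB97M-V/def2-TZVP//B3LYP-D3(BJ)/def2-SVP in the gas phase and the energies are given in electronic energy, unless something else is named; a barrier is counted from the reactant at its lowest located minimum. Counted that way, the step needs a barrier of 35.8 kcal/mol in electronic energy above the reactant at its lowest located minimum at ωB97M-V/def2-TZVP//B3LYP-D3(BJ)/def2-SVP in the gas phase.

Only one molecule goes in, so there are no two partners to separate and no complex to count from. The path does have its own starting point, though. Counting from there, the calculation has a barrier of 35.3 kcal/mol in electronic energy above the minimum at the reactant end of the path at ωB97M-V/def2-TZVP//B3LYP-D3(BJ)/def2-SVP in the gas phase.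

Now hold the structures still and swap the method. On the geometries optimised at B3LYP-D3(BJ)/def2-SVP, the saddle point's and those of the minima on both sides, the barrier in electronic energy above the reactant at its lowest located minimum in the gas phase comes to 28.8 kcal/mol at B3LYP-D3(BJ)/def2-SVP, 26.5 kcal/mol at B3LYP-D3(BJ)/def2-TZVP, 32.1 kcal/mol at M06-2X/6-311+G(d,p), 32.7 kcal/mol at PBE0-D3(BJ)/def2-TZVP and 35.8 kcal/mol at ωB97M-V/def2-TZVP.

What does each swap do, set against the method that built the geometries? In electronic energy in the gas phase, the change from B3LYP-D3(BJ)/def2-SVP to B3LYP-D3(BJ)/def2-TZVP//B3LYP-D3(BJ)/def2-SVP lowers the barrier, counted from the reactant at its lowest located minimum, by 2.3 kcal/mol. The next comparison is this one: in electronic energy in the gas phase, the change from B3LYP-D3(BJ)/def2-SVP to M06-2X/6-311+G(d,p)//B3LYP-D3(BJ)/def2-SVP raises the barrier, counted from the reactant at its lowest located minimum, by 3.3 kcal/mol. The remaining one runs the same way: in electronic energy in the gas phase, the change from B3LYP-D3(BJ)/def2-SVP to PBE0-D3(BJ)/def2-TZVP//B3LYP-D3(BJ)/def2-SVP raises the barrier, counted from the reactant at its lowest located minimum, by 3.9 kcal/mol.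

Where does the step lead once the furan and the alkyne are formed?

The step shows a 10.8 kcal/mol reaction energy in electronic energy between the minima at the two ends of the path at B3LYP-D3(BJ)/def2-SVP in the gas phase. It also shows a 16.7 kcal/mol reaction energy in electronic energy between the minima at the two ends of the path at ωB97M-V/def2-TZVP//B3LYP-D3(BJ)/def2-SVP in the gas phase.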